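`C/[N:8]=[N+:4](\C)[N-:9]C(=O)C(F)(F)F.COC(=O)O[CH:6]=[CH2:7]>>COC(=O)O[C@H:6]1[N:8](C)[N:4](C)[N:9](C(=O)C(F)(F)F)[CH2:7]1`

`C/[N:8]=[N+:4](\C)[N-:9]C(=O)C(F)(F)F.C[CH:6]=[CH2:7]>>C[N:8]1[N:4](C)[N:9](C(=O)C(F)(F)F)[CH2:7][C@@H:6]1C`

One class holds both reactions shown: taken from left to right as drawn, either one is a 1,3-dipolar cycloaddition of an azimine to an alkene.

One thing changes between the two drawings: the group on C6. The methoxycarbonyloxy member has a methoxycarbonyloxy group there, joined through its oxygen, and the methyl member has a methyl group. Start with the left-hand side of each reaction, where two separate molecules stand. One is the azimine, a chain of three nitrogens. N8 carries a methyl group and a double bond to N4. N4 carries a methyl group and a formal plus charge. N9 carries a trifluoroacetyl group and a formal minus charge. The other molecule is the alkene, with its double bond between C6 and C7.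

The right-hand side is one molecule, with a five-membered ring running C6, N8, N4, N9, C7. Two bonds form: N8-C6 and N9-C7. N8-N4 drops to a single bond, and so does C6-C7. Both atom pairs stay bonded, and the formal charges are gone.

In each member the changed group stands directly on C6, an atom whose bonds change. On the left, C6 is an alkene carbon. On the right, it is a ring carbon bonded to N8 and C7. In the methoxycarbonyloxy member, only the oxygen touches C6; the carbonyl carbon and the terminal methyl of that group sit further off.

The four reaction energies are electronic energies, computed for the gas phase; either member's reaction energy is a difference between the separate, relaxed molecules of the two sides: right-hand side less left-hand side; at neither level is a structure relaxed again: reactants and products stand as optimised at B3LYP-D3(BJ)/def2-SVP; which member has the lower, that is the more negative, reaction energy is said only for differences above 1.0 kcal/mol.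

For the reaction energy at B3LYP/def2-SVP the calculation returns -43.8 kcal/mol for the methoxycarbonyloxy member and -36.4 kcal/mol for the methyl member, so that the methoxycarbonyloxy member lies 7.4 kcal/mol lower.

At B3LYP-D3(BJ)/def2-SVP the reaction energy of the methoxycarbonyloxy member is -52.9 kcal/mol and that of the methyl member -44.8 kcal/mol; the methoxycarbonyloxy member's reaction energy is the lower of the two, by 8.1 kcal/mol.

The difference, the methyl member's reaction energy less the methoxycarbonyloxy member's, is itself a reaction energy: that of a formal exchange, the methyl member's reaction run forwards and the methoxycarbonyloxy member's run backwards.

From B3LYP/def2-SVP to B3LYP-D3(BJ)/def2-SVP, -9.1 kcal/mol is the shift of the methoxycarbonyloxy member's reaction energy and -8.4 kcal/mol that of the methyl member's; with its sign, the difference is +7.4 kcal/mol before and +8.1 kcal/mol after the change, 0.7 kcal/mol apart.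

For 289 pairs from 214 reactions of the class, a pair's difference changes by a median of 0.5 kcal/mol, against 9.4 kcal/mol for a reaction energy alone, both as sizes; in eight pairs out of ten the change is 1.1 kcal/mol or less; for the 217 pairs that can be ranked at B3LYP/def2-SVP, the ranking at B3LYP-D3(BJ)/def2-SVP is the same in 202, reversed in none and too close to call in 15; this pair was itself counted.

On a further pair from this class, the difference at B3LYP-D3(BJ)/def2-SVP can be put equal to the one at B3LYP/def2-SVP, a rule that is off by 1.1 kcal/mol or less eight times out of ten; the lower member stays the lower in 202 of 217 pairs that can be ranked; one reaction energy alone shifts by 9.4 kcal/mol in the median, at least double the 0.5 kcal/mol of a difference; agreement between the two settings is counted; the accuracy of either level is a separate matter.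

This pair's own difference changes by 0.7 kcal/mol between the two settings, within the rule's 1.1 kcal/mol; the methoxycarbonyloxy member stays the lower member, at B3LYP/def2-SVP and at B3LYP-D3(BJ)/def2-SVP.

How often such an estimate holds was counted on some computed cases of the class; for further cases it may hold less often.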